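The chloro member: `C[C:8]1=[C:1](c2ccccc2)[C@H:9]2[O:5][C:6](=O)[C@:2]1(Cl)[CH:10]=[CH:3]2>>O=[C:6]=[O:5].C[c:8]1[c:2](Cl)[cH:10][cH:3][cH:9][c:1]1-c1ccccc1`. The fluoro member: `C[C:8]1=[C:1](c2ccccc2)[C@@H:9]2[O:5][C:6](=O)[C@@:2]1(F)[CH:10]=[CH:3]2>>O=[C:6]=[O:5].C[c:8]1[c:2](F)[cH:10][cH:3][cH:9][c:1]1-c1ccccc1`.

One class holds both reactions shown: taken from left to right as drawn, either one is a retro-Diels-Alder loss of carbon dioxide from the bicyclic adduct of a 2-pyrone and an alkyne.

One swap separates the two: the chloro member has a chlorine atom on C2, and the fluoro member has a fluorine atom there.

Left-hand side of each member: one molecule, a bridged bicycle with bridgeheads C2 and C9. Three bridges join them: C8 and C1 with their double bond, C10 and C3 with theirs, and the ester link C6 and O5.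

Right-hand side of each member: two molecules, carbon dioxide and a biphenyl. Carbon dioxide holds C6, O5 and the carbonyl oxygen. The substituted ring of the biphenyl is built from C1, C8, C2, C10, C3 and C9.

Gone on the right: C2-C6 breaks and C9-O5 breaks. Note to self: no pair of atoms that is unbonded on the left is bonded on the right. O5-C6 rises to a double bond. C2-C10, C2-C8, C3-C9 and C9-C1 are single on the left and gain double-bond character in the benzene ring. C8-C1 and C10-C3, drawn double on the left, are ring bonds of that benzene ring on the right.

Where the halogen sits: on the left, directly on C2, a bridgehead and one end of C2-C6. C9-O5 is further off, at the opposite bridgehead. On the right, it is on C2 of the benzene ring, between C8 and C10.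

One definition serves both members: right-hand side less left-hand side, taken between the separate, relaxed molecules of the two sides; a difference of 1.0 kcal/mol or less is too close to call; above that, the lower reaction energy is the more negative or less positive one; structures are not part of the comparison: reactants and products are those optimised at B3LYP-D3(BJ)/def2-SVP for both levels; neither the kind of energy nor the medium changes: each number is an electronic reaction energy in the gas phase.

For the reaction energy at B3LYP/def2-SVP the calculation returns -53.6 kcal/mol for the chloro member and -52.4 kcal/mol for the fluoro member, so that the chloro member lies 1.2 kcal/mol lower.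

The chloro member's reaction energy at B3LYP-D3(BJ)/def2-SVP amounts to -47.4 kcal/mol, the fluoro member's to -46.9 kcal/mol; neither is named as the lower, since 0.5 kcal/mol is too close to call.

The fluoro member's reaction energy less the chloro member's equals the energy of an exchange on paper, in which the fluoro member's reaction runs forwards and the chloro member's backwards.

On going from B3LYP/def2-SVP to B3LYP-D3(BJ)/def2-SVP the reaction energy of the chloro member shifts by +6.2 kcal/mol, the one of the fluoro member by +5.5 kcal/mol; the difference was +1.2 kcal/mol and becomes +0.5 kcal/mol: a change of 0.7 kcal/mol.

Within the class (326 counted pairs from 245 reactions), this change of level shifts a reaction energy by 5.8 kcal/mol and the difference within a pair by 0.2 kcal/mol, median sizes; in eight pairs out of ten the difference changes by at most 0.4 kcal/mol; for the 248 pairs that can be ranked at B3LYP/def2-SVP, the ranking at B3LYP-D3(BJ)/def2-SVP is the same in 236, reversed in none and too close to call in 12; this pair is part of that count.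

In the case of one more pair from this class, take the difference at B3LYP-D3(BJ)/def2-SVP to be its value at B3LYP/def2-SVP: within 0.4 kcal/mol of that value eight times out of ten; the ranking is kept in 236 of 248 ranked pairs; single reaction energies are shifted at least twice as much, 5.8 kcal/mol against 0.2 kcal/mol in the median; what is measured is the change of level, not the error of either level.

The rule, applied to this pair, misses by 0.7 kcal/mol, outside the 0.4 kcal/mol allowed; the ranking that can be given at B3LYP/def2-SVP, with the chloro member lower, is too close to call at B3LYP-D3(BJ)/def2-SVP.

How often such an estimate holds was counted on some computed cases of the class; for further cases it may hold less often.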